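How far along its path does the saddle point of the step `[CH3:6][OH:4].COC(=O)OC[CH:5]=[O:9]>>[CH2:6]=[O:4].COC(=O)OC[CH2:5][OH:9]` lie, and where does that stand among steps of its kind?

The answer starts from the groups at the reacting atoms as drawn. On one side stands methanol, `[CH3:6][OH:4]`: C6 bears three hydrogens, H6 among them, and its one further bond goes to O4, which bears H4. C6 has no carbon neighbour. On the other side stands an aldehyde, `COC(=O)OC[CH:5]=[O:9]`: C5 bears one hydrogen, is double-bonded to O9 and has a methylene group as its one carbon neighbour. O9 is bonded to C5 alone. The methylene carbon is bonded to an oxygen of a methyl carbonate group, so that carbon stands between C5 and the carbonate group.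

The step drawn here, read from left to right, is an uncatalysed transfer of two hydrogens from an alcohol to a carbonyl group.

Read from the labels, methanol is the partner that gives up two hydrogens, and the aldehyde is the partner that takes them up. H6 leaves C6 and arrives on C5, so H6-C5 forms and H6-C6 breaks. H4 leaves O4 and arrives on O9, so H4-O9 forms and O4-H4 breaks. That makes two bonds that form and two that break, all four of them bonds to hydrogen. The other two changes lie between the heavier atoms: C6-O4 rises to a double bond, and C5-O9 drops to a single bond. The methyl carbonate group and the methylene carbon stay as drawn through the whole step, and none of their bonds stands among those that change. Methanol thus becomes formaldehyde, `[CH2:6]=[O:4]`, in which C6 keeps its two unnamed hydrogens and is double-bonded to O4. The aldehyde becomes the alcohol `COC(=O)OC[CH2:5][OH:9]`, in which C5 bears two hydrogens, the former H6 one of them, beside the methylene neighbour and O9, and O9 now bears the former H4.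

How far a bond has come means the share that it has made of its change in Wiberg bond order between the path's two ends; energies are electronic, at B3LYP-D3(BJ)/def2-SVP, in the gas phase, counted from the complex of the two partners. 31.7 kcal/mol up to the saddle point, +2.9 kcal/mol from end to end of the path. At the saddle point H6-C5 measures 1.34 Å (bond order 0.47), H4-O9 measures 1.21 Å (bond order 0.42), H6-C6 measures 1.35 Å (bond order 0.47) and O4-H4 measures 1.17 Å (bond order 0.45). There the four forming and breaking bonds have come 49% of their way on the mean; in its class, 125 steps computed alike, the median is 51% and eight of ten lie between 48% and 53%: this step lies at the lower edge of that span, within a point of its end. Cut in two at their median reaction energy, +6.0 kcal/mol, these steps part so: the less uphill half has its saddle points at a median of 50%, the other half at 52%: in this class the bonds have come less far at the saddle points of the less uphill steps; this step is of the less uphill half. Three classes, computed alike and ordered by their median reaction energies, each with that median and, behind it, the median of how far the bonds have come at its saddle points: 97 steps of the kind a 1,3-dipolar cycloaddition of a carbonyl oxide to an alkene: -52.6 kcal/mol, 21%; 170 steps of the kind a loss of carbon dioxide from a beta-lactone ([2+2] cycloreversion to an alkene): -14.9 kcal/mol, 59%; this step's own class, 125 steps: +6.0 kcal/mol, 51%. In this step's class the bonds have come within 3 points of the class's median in eight of ten or more of the steps: so much to allow for on a next step of the class; less far the less uphill that next step is.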